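The bond to be made in `C[SiH:6](C)[O:1]/[CH:3]=[CH:2]\[CH:8]=[N:9]\C1OCCO1>>C[SiH:6](C)[N:9](C1OCCO1)/[CH:8]=[CH:2]\[CH:3]=[O:1]` is N9-Si6, and the bond to be broken is O1-Si6. The step drawn here, read from left to right, is a 1,5-shift of a silyl group from oxygen to nitrogen.

What is the molecule on the left? It is a silyl enol ether and an imine in one open chain. Si6 carries two methyl groups and a hydrogen, and its fourth bond goes to O1. O1 stands on C3, which bears a hydrogen and a double bond to C2. A single bond joins C2 to C8, and C8 has a double bond to N9.

What sits on N9 besides C8? Its substituent is a five-membered ring of three carbons and two oxygens, attached through the carbon that lies between the two oxygens.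

What is the molecule on the right? It is an aldehyde at one end of the chain and a silylated enamine at the other. O1 has left Si6 and is now the carbonyl oxygen on C3. N9 has three single bonds, to Si6, to C8 and to the ring carbon.

How do the chain bonds differ between the two sides? C8-C2 rises to a double bond and C3-O1 rises to a double bond, while N9-C8 drops to a single bond and C2-C3 drops to a single bond.

A reaction energy is the difference between the reactant and the product, each at its lowest located minimum; all energies are electronic energies in the gas phase; both levels are run on one set of geometries, from B3LYP-D3(BJ)/def2-SVP. At M06-2X/def2-TZVP this step's reaction energy is -0.2 kcal/mol; at ωB97M-V/def2-TZVP it is -1.1 kcal/mol: the reaction energy shifts by -0.9 kcal/mol. Among the 66 steps counted for this class, the shift has a median of -1.4 kcal/mol, eight of ten from -2.1 kcal/mol to -0.7 kcal/mol; this step, one of those counted, lies inside that span. For a further step in this class, its reaction energy at M06-2X/def2-TZVP less 1.4 kcal/mol stands for the one at ωB97M-V/def2-TZVP, with a margin of 0.7 kcal/mol, that span's farthest reach from its median; such a margin covers the move from one level to the other and says nothing of the error left at the second. For this step the rule yields -0.2 kcal/mol less 1.4 kcal/mol, that is -1.6 kcal/mol, against -1.1 kcal/mol at ωB97M-V/def2-TZVP, 0.5 kcal/mol away, inside the margin.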